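The bonds to be made and broken are read from the reaction as drawn, `C[C:4]#[N+:9][CH-:3]/[C:5](C)=[N:1]/C1CC1>>C[c:4]1[n:9][cH:3][c:5](C)[n:1]1C1CC1`. The step drawn here, read from left to right, is a ring closure of a C-imidoyl nitrile ylide to an imidazole. C4-N1 is the one new bond, and no pair of atoms bonded in the reactant is drawn apart in the product. The reactant is an open chain with two formal charges: N9 bears the positive charge and C3 the negative one. At one end of the chain stands C4, which carries a methyl group and is joined to N9 by the triple bond C4-N9. C3 carries one hydrogen and links N9 to C5, which carries a methyl group. At the other end of the chain stands N1, which bears a cyclopropyl group and is joined to C5 by the double bond C5-N1. The two chain ends, C4 and N1, are the atoms that join. The product is a neutral imidazole, a ring of five atoms, in which N1 is the nitrogen bearing the cyclopropyl group and N9 is a nitrogen with no substituent. C5-N1 drops to a single bond. C3-C5 rises to a double bond. C4-N9, triple in the reactant, is drawn as a double bond in the product. The formal charges on N9 and C3 are gone on the product side. In this class one molecule becomes another; everything here is at B3LYP-D3(BJ)/def2-SVP in the gas phase, the geometries and harmonic frequencies too; both reaction energies are taken between the reactant and the product, each at its lowest located minimum, the reactant side's energy being taken off the product side's. The electronic reaction energy of this step, -58.2 kcal/mol, becomes -55.2 kcal/mol with zero-point energy: the correction amounts to +3.0 kcal/mol. Every vibration keeps some energy even at absolute zero, its zero-point energy; the number of molecules stays the same, so no free motion is traded for vibration: the correction comes from vibrations that have grown stiffer or softer. Across all classes, over 14,077 computed steps in which one molecule becomes another (none larger than 26 non-hydrogen atoms), the corrections centre on a median of 0.0 kcal/mol, with four in five between -0.9 kcal/mol and +1.8 kcal/mol; for any such step of a class not counted here the electronic reaction energy stands as the estimate; margin 1.8 kcal/mol. In this class by itself 43 steps are counted: a median correction of +3.0 kcal/mol, with four in five from +2.7 kcal/mol to +3.3 kcal/mol; this step's own correction lies inside that range. With the class known, add 3.0 kcal/mol to a further step's electronic reaction energy to get the one with zero-point energy, with a margin of 0.3 kcal/mol, that range's farthest reach from its median; the two margins come from how far the corrections scatter; the error of the level itself is in neither. On this step the coarser rule adds nothing: -58.2 kcal/mol against -55.2 kcal/mol computed, 3.0 kcal/mol apart, outside the coarser rule's margin of 1.8 kcal/mol. With the class's median, -58.2 kcal/mol plus 3.0 kcal/mol, the estimate for this step, -55.2 kcal/mol, meets the computed value to the tenth; the nearer estimate is the class's. B3LYP-D3(BJ)/def2-SVP puts this step's electronic reaction energy too high: on the same geometries ωB97M-V/def2-TZVP gives -65.7 kcal/mol.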